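Question: for the step `CS(=O)(=O)[N:9]=[N+:1]=[N-:3].C[C:5]#[C:4]c1ccco1>>CS(=O)(=O)[n:9]1[n:1][n:3][c:4](-c2ccco2)[c:5]1C`, how high is the barrier, how long are the forming bonds at the transition state, and where along the path does that transition state stand?

On seeing the structures, the forecaster thought of the azide as the dipole and of the alkyne as the dipolarophile. The step drawn here, read from left to right, is a 1,3-dipolar cycloaddition of an azide to an alkyne. In the terms of this answer, partner A is `CS(=O)(=O)[N:9]=[N+:1]=[N-:3]`, which bears N1, N3 and N9, and partner B is `C[C:5]#[C:4]c1ccco1`, which bears C4 and C5. In partner A the sulfonyl group stands on N9, N1 is the middle atom of the nitrogen chain, and N3 is its open end. In partner B the furan ring stands on C4 and the methyl group stands on C5. Two bonds must form, N9-C5 and N3-C4. The product holds a five-membered ring.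

The forecaster reasoned that the sulfonyl group would pull electron density out of the azide. The same pull was thought to sharpen the polarisation along the chain. It reasoned, mistakenly, that N3 would be the nucleophilic end and that N9 would be the electrophilic end; in an azide the substituted nitrogen, here N9, is the nucleophilic end and the terminal nitrogen is the electrophilic one. The forecaster thought that the furan ring would push density onto C5 and leave C4 relatively electron-poor. The forecaster concluded that N3 should reach for C4 and that N9 should reach for C5. From this pairing the forecaster expected the N3-C4 distance to be noticeably shorter than N9-C5 at the transition state. It expected both distances to stay well beyond bonding length.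

For the height of the barrier, the forecaster weighed two drawbacks against one advantage. The forecaster thought that the methyl group on C5 would add some resistance near N9. It judged that an internal alkyne would be intrinsically less reactive than a terminal one. It reasoned that the match between the furyl alkyne and the sulfonyl azide should compensate for both. The forecaster expected a barrier somewhat below the typical thermal range for azides and alkynes, counted from the complex of the two partners. On the position of the saddle point, the forecaster reasoned that the stabilisation of the new ring would be released only upon ring closure. It therefore expected a central transition state, neither early nor late.

The answer starts with the geometry of the saddle point. How wide is the gap at the sulfonyl-bearing nitrogen? The computed transition state has N9-C5 at 2.28 Å at the transition state. The forecast of 2.38 Å for N9-C5 is 0.10 Å longer than the calculated value and counts as a hit. And at the carbon that bears the furan ring? The optimised structure has N3-C4 at 2.15 Å. The forecast of 2.15 Å for N3-C4 is exactly the calculated value and counts as a hit. For scale, the finished ring has N9-C5 at 1.37 Å at the product end of the path and N3-C4 at 1.37 Å.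

How far have the bonds come in electronic terms? Charges are IAO charges and bond orders are Wiberg bond orders in the IAO basis, at B3LYP-D3(BJ)/def2-SVP. The forming bonds stand at an N9-C5 bond order of 0.22 at the transition state and an N3-C4 bond order of 0.30. The bonds already present in the two partners show an N9-N1 bond order of 1.39, an N1-N3 bond order of 2.16 and a C5-C4 bond order of 2.36. As for progress, N9-C5 has covered 18% of the way to its product bond order, and N3-C4 has covered 24% of the way to its product bond order. The two forming bonds have made 21% of their change in bond order on average. The same structure has a synchronicity of 0.87 at the transition state. The blind forecast that the transition state would be central does not hold: the transition state is early. On the charge between the molecules, partner A has taken up 0.09 e of charge at the transition state, and partner B has given up 0.09 e of charge at the transition state.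

What does it cost to reach this point? Energies are given in electronic energy at ωB97M-V/def2-TZVP//B3LYP-D3(BJ)/def2-SVP in the gas phase and a barrier is counted from the complex of the two partners, unless something else is named. Partner A requires an electronic distortion energy of partner A of 21.2 kcal/mol at B3LYP-D3(BJ)/def2-SVP in the gas phase. Partner B requires an electronic distortion energy of partner B of 9.9 kcal/mol at B3LYP-D3(BJ)/def2-SVP in the gas phase. Their contact at the saddle point brings an electronic interaction energy of -18.1 kcal/mol between the two distorted partners at the transition state at B3LYP-D3(BJ)/def2-SVP in the gas phase. The 21.2 kcal/mol of electronic energy to distort partner A, the 9.9 kcal/mol of electronic energy to distort partner B and the electronic interaction energy of -18.1 kcal/mol between them add up to the barrier of 13.0 kcal/mol in electronic energy above the separated molecules at B3LYP-D3(BJ)/def2-SVP in the gas phase. The step as a whole has a reaction energy of -60.1 kcal/mol in electronic energy between the minima at the two ends of the path at ωB97M-V/def2-TZVP//B3LYP-D3(BJ)/def2-SVP in the gas phase. That leaves the number the question asked for first. The calculation gives a barrier of 24.8 kcal/mol in electronic energy above the complex of the two partners at ωB97M-V/def2-TZVP//B3LYP-D3(BJ)/def2-SVP in the gas phase. The blind forecast of 23.0 kcal/mol for the barrier in electronic energy above the complex of the two partners at ωB97M-V/def2-TZVP//B3LYP-D3(BJ)/def2-SVP in the gas phase lies 1.8 kcal/mol under the calculated value and counts as a hit.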